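`C[C@@:4]1(C=O)[CH2:3][C:5](=O)[O:6]1`

Two bonds have to break, C3-C5 and C4-O6, and two others have to change: C3-C4 rises to a double bond, and O6-C5 rises to a double bond. The starting molecule, `C[C@@:4]1(C=O)[CH2:3][C:5](=O)[O:6]1`, is a four-membered ring of C3, C4, O6 and C5, with a methyl group and a formyl group on C4 and a carbonyl oxygen on C5. Opening that ring along the two breaking bonds leaves `C=C(C)C=O` and `O=C=O`.

What has to be known before any energy of this step can be taken at face value? The sceptic begins with the geometry. The saddle point, with the formyl group s-cis to the forming C3-C4 double bond, and the minima on both sides were optimised at B3LYP-D3(BJ)/def2-SVP, and each other level here is a single point on those geometries. The level is B3LYP-D3(BJ)/def2-SVP in the gas phase and the energies are given in electronic energy, unless something else is named; a barrier is counted from the reactant at its lowest located minimum.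

How much of a barrier belongs to the step, and how much to the level that reports it? Which way does each level shift it, and by how much? Start with the level whose basis set alone differs: set against B3LYP-D3(BJ)/def2-SVP, B3LYP-D3(BJ)/6-31G(d)//B3LYP-D3(BJ)/def2-SVP moves the barrier, counted from the reactant at its lowest located minimum, by 0.3 kcal/mol, which counts as about the same, both in electronic energy in the gas phase. Now take a level that changes the functional and the basis set at once: set against B3LYP-D3(BJ)/def2-SVP, M06-2X/def2-TZVP//B3LYP-D3(BJ)/def2-SVP raises the barrier, counted from the reactant at its lowest located minimum, by 7.4 kcal/mol, both in electronic energy in the gas phase. What does another such level do? For the next one, set against B3LYP-D3(BJ)/def2-SVP, PBE0-D3(BJ)/def2-TZVP//B3LYP-D3(BJ)/def2-SVP raises the barrier, counted from the reactant at its lowest located minimum, by 3.2 kcal/mol, both in electronic energy in the gas phase. One level remains to be asked: set against B3LYP-D3(BJ)/def2-SVP, ωB97X-D/def2-TZVP//B3LYP-D3(BJ)/def2-SVP raises the barrier, counted from the reactant at its lowest located minimum, by 5.5 kcal/mol, both in electronic energy in the gas phase.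

A shift leaves open where each barrier actually stands, and a careful reader wants those values side by side. Here they are for this one saddle point: the barrier in electronic energy above the reactant at its lowest located minimum in the gas phase, always with the saddle point and the minima on both sides as optimised at B3LYP-D3(BJ)/def2-SVP, comes to 35.5 kcal/mol at B3LYP-D3(BJ)/def2-SVP, 35.3 kcal/mol at B3LYP-D3(BJ)/6-31G(d), 43.0 kcal/mol at M06-2X/def2-TZVP, 38.7 kcal/mol at PBE0-D3(BJ)/def2-TZVP and 41.1 kcal/mol at ωB97X-D/def2-TZVP.

The other end of the step deserves the same questions. What energy separates the two sides once the ring has gone and the two product molecules have parted? The geometry's own level comes first, with a reaction energy of -14.0 kcal/mol in electronic energy between the separate, relaxed molecules of the two sides at B3LYP-D3(BJ)/def2-SVP in the gas phase. Beside it stands a reaction energy of -12.4 kcal/mol in electronic energy between the separate, relaxed molecules of the two sides at B3LYP-D3(BJ)/6-31G(d)//B3LYP-D3(BJ)/def2-SVP in the gas phase. For the same step the calculation reaches a reaction energy of -14.1 kcal/mol in electronic energy between the separate, relaxed molecules of the two sides at M06-2X/def2-TZVP//B3LYP-D3(BJ)/def2-SVP in the gas phase. Then comes a reaction energy of -11.0 kcal/mol in electronic energy between the separate, relaxed molecules of the two sides at PBE0-D3(BJ)/def2-TZVP//B3LYP-D3(BJ)/def2-SVP in the gas phase. The remaining value is a reaction energy of -14.6 kcal/mol in electronic energy between the separate, relaxed molecules of the two sides at ωB97X-D/def2-TZVP//B3LYP-D3(BJ)/def2-SVP in the gas phase.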